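Note to self, groups first, read straight off the drawing: `C/[N+:8]([O-:2])=[CH:3]/C1CC1.C[C:4]#[C:9]CO>>C[N:8]1[O:2][C:4](C)=[C:9](CO)[C@@H:3]1C1CC1`. As drawn, from left to right, this step is a 1,3-dipolar cycloaddition of a nitrone to an alkyne. The nitrone has a methyl group on N8 and a cyclopropyl group on C3, and it is drawn with a formal plus charge on N8 and a formal minus charge on O2. The second molecule is an alkyne, unsymmetrical as drawn: C4 bears a methyl group and C9 bears a hydroxymethyl group. The product side holds one molecule, a five-membered ring made of N8, O2, C4, C9 and C3, drawn with no formal charges. Two bonds are new there. C3-C9 forms between the nitrone carbon and the alkyne carbon with the hydroxymethyl group, and O2-C4 forms between the nitrone oxygen and the alkyne carbon with the methyl group. No drawn bond is lost outright. C3-N8 drops to a single bond, and C9-C4 drops from a triple to a double bond, the one double bond of the new ring. C3 is drawn as a stereocentre in the product, with one defined configuration. In this class two molecules become one; for both reaction energies the reactant side's energy is taken off the product side's: a difference between the separate, relaxed molecules of the two sides; geometries, harmonic frequencies and energies are all computed at B3LYP-D3(BJ)/def2-SVP in the gas phase; 298.15 K, every species an ideal gas at 1 atm. This step's reaction energy: -51.2 kcal/mol in electronic energy, -31.7 kcal/mol in free energy; the correction is +19.5 kcal/mol. Two molecules end as one, so free motion has turned into vibration: the entropy term alone comes to +16.9 kcal/mol; zero-point energy and thermal enthalpy make up the other +2.6 kcal/mol of the correction. For the 22,021 computed steps of whatever class in which two molecules become one, the largest with 28 non-hydrogen atoms, the corrections have their median at +18.1 kcal/mol; +16.1 kcal/mol to +19.7 kcal/mol holds four in five; without a class to go by, the estimate is the electronic reaction energy plus 18.1 kcal/mol, give or take 2.0 kcal/mol. That margin comes from the classes counted, most of them cycloadditions, and does not hold for every class: many steps that join two molecules add only about 15 kcal/mol. The 422 steps counted for this class have their median correction at +16.9 kcal/mol, and four in five of the corrections lie between +15.4 kcal/mol and +18.3 kcal/mol; this step lies over that range. To estimate the reaction energy in free energy of a further step of this class, add 16.9 kcal/mol to its electronic reaction energy and allow 1.5 kcal/mol (how far that range reaches from its median); the margins told here describe the correction's spread, not the reaction energy's accuracy. For this step the count of molecules alone leads to -33.1 kcal/mol, the calculation to -31.7 kcal/mol: a gap of 1.4 kcal/mol, inside the count's margin of 2.0 kcal/mol. By the class's median, -51.2 kcal/mol plus 16.9 kcal/mol, the estimate for this step is -34.3 kcal/mol: a gap of 2.6 kcal/mol to the computed -31.7 kcal/mol, outside the class's margin of 1.5 kcal/mol; on this step the rule by the count of molecules is the closer of the two.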